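A student asks: what has to change for the substrate and the cyclopentadiene to join, with the aryl cyclohexyl thiourea beside them?

Look at the drawn reaction and at the groups on its reacting atoms: `O=C(N1CCCCC1)/[CH:1]=[CH:5]/CCCCCCC.[CH:2]1=[CH:3]C[CH:4]=[CH:9]1.c1(C(F)(F)F)cc(cc(c1)C(F)(F)F)NC(=S)NC1CCCCC1>>CCCCCCC[C@H:5]1[C@@H:1]([C@H:3]2C[C@@H:4]1[CH:9]=[CH:2]2)C(N1CCCCC1)=O.FC(F)(c1cc(NC(NC2CCCCC2)=S)cc(C(F)(F)F)c1)F`.

In the substrate, C1 carries the carbonyl group, and the nitrogen of that amide belongs to a six-membered ring. C5, the other alkene carbon, carries a seven-carbon chain. In the cyclopentadiene, C4 and C3 are the outer carbons of the diene unit, and a ring methylene group joins them. C9 and C2 sit between them and bear only hydrogen. The aryl cyclohexyl thiourea has two trifluoromethyl groups on its aromatic ring, and it stands unchanged on both sides of the arrow.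

The reaction is a Diels-Alder reaction of an unsaturated carbonyl compound with a thiourea or squaramide beside it.

Now compare the two sides. Two bonds form: C5-C4 and C1-C3. C5-C1 becomes a single bond, C4-C9 falls to a single bond, C2-C3 drops to a single bond, and C9-C2 becomes double.

That leaves some open questions. Are the two new bonds equally long at the transition state? How far has each bond changed there? How high does the barrier lie?

Take the lengths. C5-C4 at the transition state, 2.08 Å, is shorter than C1-C3, 2.37 Å. Set beside these stand C5-C4 measuring 1.56 Å in the path's last minimum and C1-C3 measuring 1.57 Å in the path's last minimum.

Bond orders give a second view of the same structure: Wiberg bond orders stem from GFN2-xTB. The two new bonds carry a bond order of 0.39 for C5-C4 at the saddle point and a bond order of 0.24 for C1-C3.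

What about the bonds that exist in the reactants? The alkene bond of the substrate shows a bond order of 1.45 for C5-C1 at the saddle point. Within the cyclopentadiene, the three bonds of the chain from C4 to C3 carry a bond order of 1.43 for C4-C9, a bond order of 1.39 for C9-C2 and a bond order of 1.52 for C2-C3.

Now we can turn to energy: the zero is the path's first minimum, with gas-phase electronic energy; at the start of the path the molecules form one complex. A neural network potential named OrbMol v2 gave the geometries and energies. The potential approximates ωB97M-V in def2-TZVPD. Energies and geometries both include a correction from a small network trained on related steps at the potential's target DFT level.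

For this step, the calculation arrives at a 19.5 kcal/mol barrier. The barrier counts from one arrangement and conformer of the partners, and a lower one may exist.

Finally, what is the energy balance of the step? The answer is an energy of reaction of -24.0 kcal/mol, from start to end of the path, with the products still together as one complex. A hydrogen bond that is not drawn joins a hydrogen on nitrogen of the aryl cyclohexyl thiourea to a carbonyl oxygen at all three points. The drawing leaves out a hydrogen bond from another hydrogen on nitrogen of the aryl cyclohexyl thiourea to a carbonyl oxygen, present at all three points. The carbonyl group on the alkene lies under the diene (endo), and the other approach is not told here.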